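`C1CC1C1(C2CC2)C[C:4]([C:7](=[O:6])[O-:9])([N+:3](=[O:2])[O-:8])C1`

The question: how high is the barrier of the step below, and how does that number depend on the kind of energy and on the starting point of the count?

The reactant is an anion built on a four-membered carbon ring, and one corner of that ring bears two cyclopropyl groups. The opposite ring atom, C4, carries two groups: a carboxylate group with C7 as its carbon, and a nitro group with N3 as its nitrogen. As drawn, O9 holds the negative charge of the carboxylate group, N3 is positive and O8 is negative. The other two neighbours of C4 are ring methylene carbons.

The step reads `C1CC1C1(C2CC2)C[C:4]([C:7](=[O:6])[O-:9])([N+:3](=[O:2])[O-:8])C1>>[O:6]=[C:7]=[O:9].C1CC1C1(C2CC2)C[C:4](=[N+:3]([O-:2])[O-:8])C1`.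

The step drawn here, read from left to right, is a loss of carbon dioxide from a nitroacetate anion.

C7-C4 breaks, and C7 leaves with O6 and O9 as carbon dioxide. In the same step O9-C7 rises to a double bond, C4-N3 rises to a double bond and N3-O2 drops to a single bond.

From the structures one would expect the nitro group on C4 to take up the electron pair of the breaking bond, so that the charge would never sit on C4 alone. The forecaster reasoned that this should keep the barrier down. Flattening C4 inside the small ring should work against that and add to the barrier. The forecaster also reasoned that releasing carbon dioxide and forming a delocalised nitronate should make the step downhill in electronic energy.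

Turning to numbers, unless something else is named, an energy here is an electronic energy at ωB97M-V/def2-TZVP on geometries from B3LYP-D3(BJ)/ma-def2-SVP (with p functions on hydrogen) in a conductor-like polarizable continuum model of water and a barrier is counted from the reactant at its lowest located minimum; the geometries were optimised in that medium too. For this step the calculation finds an 18.8 kcal/mol barrier at ωB97M-V/def2-TZVP//B3LYP-D3(BJ)/ma-def2-SVP (with p functions on hydrogen) in a conductor-like polarizable continuum model of water, in electronic energy, above the reactant at its lowest located minimum. The blind forecast of 22.0 kcal/mol for the barrier in electronic energy above the reactant at its lowest located minimum at ωB97M-V/def2-TZVP//B3LYP-D3(BJ)/ma-def2-SVP (with p functions on hydrogen) in a conductor-like polarizable continuum model of water lies 3.2 kcal/mol over the calculated value.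

The kinds of energy can now be taken one at a time. Zero-point energy comes next, and with it the step has a 16.8 kcal/mol barrier at ωB97M-V/def2-TZVP//B3LYP-D3(BJ)/ma-def2-SVP (with p functions on hydrogen) in a conductor-like polarizable continuum model of water, in electronic energy with zero-point energy, above the reactant at its lowest located minimum. Enthalpy brings a 17.1 kcal/mol barrier at ωB97M-V/def2-TZVP//B3LYP-D3(BJ)/ma-def2-SVP (with p functions on hydrogen) in a conductor-like polarizable continuum model of water, in enthalpy, above the reactant at its lowest located minimum.

The free energy of activation is the difference in Gibbs free energy between the transition state and the reactant, and it is the quantity that enters a rate expression.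

The harmonic treatment gives a 16.6 kcal/mol barrier at ωB97M-V/def2-TZVP//B3LYP-D3(BJ)/ma-def2-SVP (with p functions on hydrogen) in a conductor-like polarizable continuum model of water, in free energy (harmonic, 1 atm), above the reactant at its lowest located minimum. At B3LYP-D3(BJ)/ma-def2-SVP (with p functions on hydrogen) in a conductor-like polarizable continuum model of water, free energy (harmonic, 1 atm) in place of electronic energy lowers the barrier, counted from the reactant at its lowest located minimum, by 2.2 kcal/mol. With the low modes treated after Grimme, the step shows a 16.5 kcal/mol barrier at ωB97M-V/def2-TZVP//B3LYP-D3(BJ)/ma-def2-SVP (with p functions on hydrogen) in a conductor-like polarizable continuum model of water, in free energy (low modes after Grimme, 1 atm), above the reactant at its lowest located minimum. The standard state is the remaining choice. The harmonic treatment at the other standard state yields a 16.6 kcal/mol barrier at ωB97M-V/def2-TZVP//B3LYP-D3(BJ)/ma-def2-SVP (with p functions on hydrogen) in a conductor-like polarizable continuum model of water, in free energy (harmonic, 1 M), above the reactant at its lowest located minimum, and the Grimme treatment there yields a 16.5 kcal/mol barrier at ωB97M-V/def2-TZVP//B3LYP-D3(BJ)/ma-def2-SVP (with p functions on hydrogen) in a conductor-like polarizable continuum model of water, in free energy (low modes after Grimme, 1 M), above the reactant at its lowest located minimum.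

From where is the barrier counted? One anion goes in, so no complex of two partners enters the question. The minimum at the reactant end of the path is a starting point of its own, and from it the step has an 18.8 kcal/mol barrier at ωB97M-V/def2-TZVP//B3LYP-D3(BJ)/ma-def2-SVP (with p functions on hydrogen) in a conductor-like polarizable continuum model of water, in electronic energy, above the minimum at the reactant end of the path.

What remains is where the step leads. The path has a 13.1 kcal/mol reaction energy at ωB97M-V/def2-TZVP//B3LYP-D3(BJ)/ma-def2-SVP (with p functions on hydrogen) in a conductor-like polarizable continuum model of water, in electronic energy, between the minima at the two ends of the path. It also has an 11.2 kcal/mol reaction energy at B3LYP-D3(BJ)/ma-def2-SVP (with p functions on hydrogen) in a conductor-like polarizable continuum model of water, in electronic energy, between the minima at the two ends of the path. The step has a 16.9 kcal/mol reaction energy at ωB97M-V/def2-TZVP//B3LYP-D3(BJ)/ma-def2-SVP (with p functions on hydrogen) in a conductor-like polarizable continuum model of water, in electronic energy, between the separate, relaxed molecules of the two sides. The blind forecast of -6.0 kcal/mol for the reaction energy in electronic energy between the separate, relaxed molecules of the two sides at ωB97M-V/def2-TZVP//B3LYP-D3(BJ)/ma-def2-SVP (with p functions on hydrogen) in a conductor-like polarizable continuum model of water lies 22.9 kcal/mol under the calculated value.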